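Start with the bonds to be made and broken, and read them from the labels in this drawing: `[cH:1]1[cH:2][cH:7][n:4][n:3][cH:9]1.NC(=O)[CH:8]=[CH2:10]>>NC(=O)[C@H:8]1[C@@H:9]2[CH:1]=[CH:2][C@@H:7]([N:4]=[N:3]2)[CH2:10]1`. As drawn, from left to right, this step is a Diels-Alder reaction of an azine with an alkene. Which bonds have to be made? C7-C10 and C9-C8, each joining a carbon of one molecule to a carbon of the other. Which are broken? None is lost outright, as drawn; what you see instead is a change of bond type. C10-C8 drops to a single bond, and in the ring C7-N4, N3-C9, C2-C7 and C1-C9 drop to single bonds, while N4-N3 and C1-C2 each rise to a double bond. What are the two molecules? On the left stands pyridazine, a six-membered ring with two neighbouring nitrogens, N3 and N4, beside acrylamide. What sits at the reacting atoms? C7 and C9 each carry one hydrogen and each is bonded to a ring nitrogen, C7 to N4 and C9 to N3. C8 carries the amide group and one hydrogen, and C10 is a methylene end in the product. And the product? It is a single bicyclic molecule: you can take C7 and C9 as its bridgeheads, linked by three bridges of two atoms each, namely C1-C2, N3-N4 and C8-C10, with the amide group on C8.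

By reaction energy is meant the difference between the separate, relaxed molecules of the two sides; one set of geometries, optimised at B3LYP-D3(BJ)/def2-SVP, serves both levels; electronic energies in the gas phase are used throughout. This step's reaction energy reads -9.7 kcal/mol at B3LYP-D3(BJ)/def2-SVP and -13.2 kcal/mol at ωB97M-V/def2-TZVP: a shift of -3.5 kcal/mol. In this class, with 586 steps counted, the median shift is -3.8 kcal/mol, with eight of ten between -5.1 kcal/mol and -2.7 kcal/mol; this step is among those counted and lies inside that span. For a further step in this class, the reaction energy at ωB97M-V/def2-TZVP is estimated as the one at B3LYP-D3(BJ)/def2-SVP less 3.8 kcal/mol; the margin is 1.3 kcal/mol, that span's farthest reach from its median; that margin is on the change of level alone. On this step: -9.7 kcal/mol less 3.8 kcal/mol gives -13.5 kcal/mol; the value computed at ωB97M-V/def2-TZVP is -13.2 kcal/mol, a gap of 0.3 kcal/mol, inside the margin.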